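`CC(=O)OC[CH:9](COC(C)=O)[S:2][S@@:5](C)=[O:6]>>CC(=O)OC[C:9](COC(C)=O)=[S:2].C[S:5][OH:6]`

`COC(=O)C[CH:9](CC(=O)OC)[S:2][S@@:5](C)=[O:6]>>COC(=O)C[C:9](CC(=O)OC)=[S:2].C[S:5][OH:6]`

Read from left to right, both reactions drawn here are of one class: each is a syn elimination of a thiosulfinate over five centres, giving a thiocarbonyl compound and a sulfenic acid.

Both reactions share one reacting core. A secondary carbon, C9, carries a hydrogen, H9, and a sulfur, S2. S2 is joined to a second sulfur, S5, which bears a methyl group and an oxygen, O6, drawn double-bonded to it. The bond changes are the same in the two reactions: H9-O6 forms, H9-C9 breaks and S2-S5 breaks. C9-S2 rises to a double bond, and S5-O6 drops to a single bond. At the transition state the reacting atoms C9, S2, S5, O6 and H9 form a ring of five atoms.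

The one group that is changed stands directly on C9, a reacting atom, in two identical copies, and none of its atoms belongs to that ring. In the acetoxymethyl member each copy is a methylene joined through an ester oxygen to an acetyl group. In the (methoxycarbonyl)methyl member each copy is a methylene joined to the carbonyl carbon of a methyl ester. Each reaction gives two products. One is a thiocarbonyl compound, in which S2 is double-bonded to C9 and both copies of the group remain on C9. The other, the same in both reactions, is methanesulfenic acid, in which S5 carries the methyl group and O6 carries the former H9.

A gap is called only where it is larger than 1.0 kcal/mol; the zero of both barriers is the reactant at its lowest located minimum; both kinds of energy are computed on one set of geometries, optimised at B3LYP-D3(BJ)/def2-SVP, with the harmonic frequencies from there; every barrier below is computed at B3LYP-D3(BJ)/def2-SVP in the gas phase; zero-point-corrected means that the zero-point energy of the harmonic vibrations is added to the electronic energy.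

The acetoxymethyl member comes to a barrier of 15.0 kcal/mol in electronic energy, the (methoxycarbonyl)methyl member to one of 16.4 kcal/mol: the acetoxymethyl member has the lower barrier, by 1.4 kcal/mol.

In the zero-point-corrected energy the calculation gives 10.9 kcal/mol for the acetoxymethyl member and 12.5 kcal/mol for the (methoxycarbonyl)methyl member: the two lie 1.6 kcal/mol apart, and the acetoxymethyl member has the lower barrier.

Going from electronic energy to the zero-point-corrected energy, the barrier of the acetoxymethyl member moves by -4.1 kcal/mol, that of the (methoxycarbonyl)methyl member by -3.9 kcal/mol: the gap (the (methoxycarbonyl)methyl member's barrier less the acetoxymethyl member's) goes from +1.4 kcal/mol to +1.6 kcal/mol and so moves by 0.2 kcal/mol.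

Taking the counted pairs of the class together, 64 pairs of 51 reactions, by size, the median move is 3.5 kcal/mol for a barrier and 0.1 kcal/mol for a gap, and eight gaps of ten move by 0.2 kcal/mol or less; counted over the 32 pairs whose gap is called in electronic energy: the same order in the zero-point-corrected energy in 30, the other order in none, too close to call in 2; this pair is among those counted.

When a further pair of the class is taken up, what the gap is in electronic energy serves as the estimate in the zero-point-corrected energy, and eight of ten stay within 0.2 kcal/mol of that; a barrier by itself moves by 3.5 kcal/mol in the median, at least twice as far as a gap (0.1 kcal/mol); none of these numbers says how accurate the harmonic treatment is.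

With 0.2 kcal/mol, the move of this pair's gap lies within the allowance of 0.2 kcal/mol; the pair's order holds: the acetoxymethyl member has the lower barrier in electronic energy and in the zero-point-corrected energy.

How often such an estimate holds was counted on some computed cases of the class; for further cases it may hold less often.

A basis as small as def2-SVP describes oxidised sulfur poorly. Outside that comparison, on the same geometries, the more reliable ωB97M-V/def2-TZVP gives electronic barriers of 25.0 kcal/mol for the acetoxymethyl member and 26.5 kcal/mol for the (methoxycarbonyl)methyl member.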